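Which bonds have to be made and broken in `CCO[C@@H:4](C)[C:1](=O)[N:6]=[N+:7]=[N-:2]>>CCO[C@@H:4](C)[N:6]=[C:1]=O.[N:7]#[N:2]`? Read from left to right, the labels give one new bond and two lost ones: C4-N6 forms, C4-C1 breaks and N6-N7 breaks. Two further pairs of atoms stay bonded and change their drawn order: C1-N6 rises to a double bond, and N7-N2 rises to a triple bond.

As drawn, from left to right, this step is a Curtius rearrangement.

What is the starting molecule? It is the acyl azide `CCO[C@@H:4](C)[C:1](=O)[N:6]=[N+:7]=[N-:2]`, a neutral molecule with two formal charges inside its azide group. The three nitrogens of that group run in a line from N6 through N7 to N2. N6 is bonded to the carbonyl carbon C1 by a single bond and to N7 by a double bond. N7 bears the formal positive charge, and N2, at the open end of the chain, bears the formal negative charge.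

What sits on the reacting carbons? C1 bears the carbonyl oxygen, N6 and C4, and it has no hydrogen. C4 is a stereocentre with four different neighbours: the oxygen of an ethoxy group, a methyl group, one hydrogen and C1. The ethoxy group and the methyl group are thus both attached directly to the carbon that changes its partner, and both stay on C4 in the product as drawn.

What comes out at the right-hand end? Two molecules appear. One is the isocyanate `CCO[C@@H:4](C)[N:6]=[C:1]=O`, in which N6 is bonded to C4 and doubly to C1, and C1 is doubly bonded to its oxygen as well. The other is dinitrogen, `[N:7]#[N:2]`, made of N7 and N2 joined by a triple bond. The formal charges of the azide group are gone from both products.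

How does the one drawing turn into the other? C4 passes from C1 to N6, carrying its ethoxy group, its methyl group and its hydrogen with it, and in the same step N6 gives up N7. C1 keeps its oxygen and stays bonded to N6. The reactant and both products are open chains as drawn.

A bond's progress is the share made of its change in Wiberg bond order from end to end of the path; the energies, electronic, in the gas phase, at B3LYP-D3(BJ)/def2-SVP, count from the minimum at the reactant end of the path. 32.2 kcal/mol up to the saddle point, -52.7 kcal/mol from end to end of the path. At the saddle point C4-N6 measures 2.26 Å (bond order 0.12), C4-C1 measures 1.64 Å (bond order 0.72) and N6-N7 measures 1.73 Å (bond order 0.55). The 165 steps of its class, computed alike, have a median of 35% for how far the three forming and breaking bonds have come at the saddle point, and eight of ten lie between 33% and 36%; here it is 32% on the mean: this step lies at the lower edge of that span, within a point of its end. These steps split at their median reaction energy, -47.7 kcal/mol: the more downhill half has its saddle points at a median of 35%, the other half at 35%: within a point of each other: in this class the two halves do not part; this step is of the more downhill half. Three classes computed alike, in the order of their median reaction energies, each with that median and with the median of how far the bonds have come at its saddle points: this step's own class, 165 steps: -47.7 kcal/mol, 35%; 614 steps of the kind a hetero-Diels-Alder reaction of a diene with a heterodienophile: -15.4 kcal/mol, 43%; 58 steps of the kind a 1,5-electrocyclisation of a vinyldiazo compound to a 3H-pyrazole: -2.4 kcal/mol, 41%. Eight of ten or more of the steps of this step's class keep within 2 points of its median; allow for as much on a next step of the class. On the same geometries the more reliable ωB97M-V/def2-TZVP gives this step a barrier of 26.0 kcal/mol and a reaction energy of -61.3 kcal/mol. At ωB97M-V/def2-TZVP the median reaction energy for this step's class would be about -56 kcal/mol in place of -47.7 kcal/mol. At ωB97M-V/def2-TZVP the median reaction energy for the 1,5-electrocyclisation of a vinyldiazo compound to a 3H-pyrazole would be about -9 kcal/mol in place of -2.4 kcal/mol.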